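Student: Where does the transition state lie as this chain closes to a ring, and how high is it?

Tutor: Let us take it slowly, starting from what the drawing tells us. Here is the reaction with its labels: `C1CC([C:6]#[N+:2][N-:8][CH:3]=[CH2:7])C1>>C1CC([C:6]2=[N:2][N:8]=[CH:3][CH2:7]2)C1`. Take the left side and walk along the chain. C6 carries the cyclobutyl group and is drawn with a triple bond to N2, which holds the formal positive charge. N2 is bonded to N8, which holds the formal negative charge. N8 in turn carries the vinyl group: C3 is the carbon attached to N8, and C7 is its methylene end. So the cyclobutyl group sits directly on one of the two carbons that must meet, while C7 bears two hydrogens and C3 bears one.

As drawn, from left to right, this step is a 1,5-electrocyclisation of an N-vinyl nitrile imine.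

Now read the right side against the left. The atoms C6, N2, N8, C3 and C7 stand in a ring, and C6-C7 is the new bond that closes it. The product as drawn holds a five-membered ring with two neighbouring nitrogen atoms, and the cyclobutyl group stays on that ring. The other drawn differences are differences of bond order: C6-N2 goes from a triple to a double bond, C3-C7 drops to a single bond, and N8-C3 rises to a double bond. The formal charges on N2 and N8 are gone on the right side.

To follow this with numbers we need two conventions. Unless something else is named, an energy here is an electronic energy at B3LYP-D3(BJ)/def2-SVP in the gas phase, and a barrier is counted from the minimum at the reactant end of the path. Also, the bond orders are of Wiberg's kind, in the IAO basis.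

The bond to watch is C6-C7, the new one between the two ends of the chain. 2% into the stretch of the path in which the bonds change, the electronic energy at B3LYP-D3(BJ)/def2-SVP in the gas phase stands at 13.1 kcal/mol above the minimum at the reactant end of the path; C6-C7 is 2.67 Å long (bond order 0.14).

Now to your question. Where does the transition state lie? The transition state comes at 31% of the stretch of the path in which the bonds change. How far has the bond change come at that point? Judged by how far the bond change has come at the transition state, 26% (under 40% early, over 60% late), the transition state is early; the per cent of the stretch says where it lies on the way, which is another measure. And how high is it? The calculation finds a barrier in electronic energy above the minimum at the reactant end of the path at B3LYP-D3(BJ)/def2-SVP in the gas phase that comes to 17.6 kcal/mol. Beside it stands a barrier in electronic energy above the minimum at the reactant end of the path at ωB97M-V/def2-TZVP//B3LYP-D3(BJ)/def2-SVP in the gas phase that comes to 14.1 kcal/mol.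

Along the path the bonds change in one stage. Stay with C6-C7 for the next look. At what place on the path is this bond at the middle of its change? C6-C7 reaches half of its change at 49% of the stretch of the path in which the bonds change.

Then read C6-C7 once more. 96% into the stretch of the path in which the bonds change, the electronic energy at B3LYP-D3(BJ)/def2-SVP in the gas phase stands at 22.1 kcal/mol below the minimum at the reactant end of the path; C6-C7 is 1.68 Å long (bond order 0.95). At 96% of that stretch the path is not yet at its end: the energy there lies 15.3 kcal/mol above the minimum at the product end of the path. For the whole step the calculation gives a reaction energy in electronic energy between the minima at the two ends of the path at B3LYP-D3(BJ)/def2-SVP in the gas phase that comes to -37.4 kcal/mol. On the same geometries the more reliable ωB97M-V/def2-TZVP gives this step a reaction energy of -48.6 kcal/mol.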